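`CO[c:6]1o[cH:5][cH:7][cH:8]1.C[C:4](C=O)=[CH2:2]`

Let us start with the bonds, class. Two bonds have to be made: C6-C2 forms and C5-C4 forms. Nothing is broken outright. Look at the two molecules, `CO[c:6]1o[cH:5][cH:7][cH:8]1` and `C[C:4](C=O)=[CH2:2]`. In the five-membered ring, C6 bears the methoxy group and C5 bears a hydrogen; both are joined to the ring oxygen. Between them run C8 and C7. In the other molecule, C2 is a methylene end, and C4 bears a methyl group and the aldehyde group. Now follow the drawn structures through to `CO[C@:6]12O[C@H:5]([CH:7]=[CH:8]1)[C@@:4](C)(C=O)[CH2:2]2`. C6-C8 drops to a single bond, C7-C5 drops to a single bond, C2-C4 drops to a single bond, and C8-C7 rises to a double bond. At the transition state the reacting atoms form a ring of six atoms, and its shape is exo, with the aldehyde carbonyl group s-cis to the C2-C4 double bond.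

How high is the barrier? You cannot answer until you have said which barrier you mean. Which kind of energy is it, and which standard state? We fix a convention: unless something else is named, an energy here is an electronic energy at ωB97M-V/def2-TZVP on geometries from B3LYP-D3(BJ)/def2-SVP in the gas phase, and a barrier is counted from the separated molecules. For this saddle point the calculation finds a barrier of 20.3 kcal/mol in electronic energy above the separated molecules at ωB97M-V/def2-TZVP//B3LYP-D3(BJ)/def2-SVP in the gas phase.

What does the zero-point energy do to it? The vibrational analysis says that going from electronic energy to electronic energy with zero-point energy at B3LYP-D3(BJ)/def2-SVP in the gas phase raises the barrier, counted from the separated molecules, by 1.1 kcal/mol. You then read a barrier of 21.4 kcal/mol in electronic energy with zero-point energy above the separated molecules at ωB97M-V/def2-TZVP//B3LYP-D3(BJ)/def2-SVP in the gas phase.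

Next comes the enthalpy. The enthalpy of activation is the enthalpy of the transition state minus that of the reactants, that is, the electronic energy difference with zero-point and thermal terms added on both sides. For our step, going from electronic energy to enthalpy at B3LYP-D3(BJ)/def2-SVP in the gas phase moves the barrier, counted from the separated molecules, by 0.4 kcal/mol, which counts as about the same. The computed value is a barrier of 20.7 kcal/mol in enthalpy above the separated molecules at ωB97M-V/def2-TZVP//B3LYP-D3(BJ)/def2-SVP in the gas phase.

And the free energy? Here, going from electronic energy to free energy (harmonic, 1 atm) at B3LYP-D3(BJ)/def2-SVP in the gas phase raises the barrier, counted from the separated molecules, by 14.8 kcal/mol. The same saddle point now carries a barrier of 35.1 kcal/mol in free energy (harmonic, 1 atm) above the separated molecules at ωB97M-V/def2-TZVP//B3LYP-D3(BJ)/def2-SVP in the gas phase.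

What if the low modes are treated after Grimme? With that treatment you obtain a barrier of 35.3 kcal/mol in free energy (low modes after Grimme, 1 atm) above the separated molecules at ωB97M-V/def2-TZVP//B3LYP-D3(BJ)/def2-SVP in the gas phase.

One choice remains, the standard state. With the harmonic treatment the result is a barrier of 33.2 kcal/mol in free energy (harmonic, 1 M) above the separated molecules at ωB97M-V/def2-TZVP//B3LYP-D3(BJ)/def2-SVP in the gas phase. Keep the new standard state, take the Grimme treatment again, and the number to quote is a barrier of 33.4 kcal/mol in free energy (low modes after Grimme, 1 M) above the separated molecules at ωB97M-V/def2-TZVP//B3LYP-D3(BJ)/def2-SVP in the gas phase.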